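Start with the groups on the reacting atoms, as the drawing gives them: `C[CH:4](O)[NH:3][CH:7](O)[CH2:6]C>>C/[C:4](O)=[NH+:3]\[CH-:7]O.C[CH3:6]`.

Steps of two public data sets, computed anew, with the same pattern of forming, breaking and order-changing bonds between the same elements make up its class.

What is the reactant? It is one open chain with a nitrogen, N3, in its middle, and N3 carries one hydrogen and a carbon on each side. On one side stands C4, which bears a methyl group, a hydroxyl group and the hydrogen H4. On the other side stands C7, which bears a hydroxyl group, a hydrogen of its own and the methylene carbon C6. C6 and its methyl group form an ethyl group on C7. Both carbons next to N3 carry a hydroxyl group and a hydrogen. Where do they differ? The difference lies in the carbon substituent: a methyl group on C4, an ethyl group on C7.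

Which bonds change? One forms and two break: C6-H4 forms, while C7-C6 and C4-H4 break. You can follow H4 from C4 to C6 as you read across the arrow. C4-N3 rises to a double bond. One reactant molecule gives two product molecules, and what is new in them? One is ethane, built from C6, its methyl group and H4. In the other, C4 bears its methyl group, its hydroxyl group and the double bond to N3. N3 is drawn with a positive formal charge and keeps its hydrogen. C7 is drawn with a negative formal charge and keeps its hydrogen and its hydroxyl group.

Gas phase, electronic energies, barriers from the minimum at the reactant end of the path; the geometries come from B3LYP-D3(BJ)/def2-SVP.

This step's barrier is 77.2 kcal/mol at B3LYP/def2-SVP and 77.3 kcal/mol at B3LYP-D3(BJ)/def2-SVP: it moves by +0.1 kcal/mol.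

For that change the class's median is -0.2 kcal/mol over 79 steps computed alike; eight of ten lie between -0.6 kcal/mol and +0.7 kcal/mol; this step lies inside that span.

The class's median move, -0.2 kcal/mol, is small: what counts on a next step of this class computed alike is the allowance: the barrier at B3LYP/def2-SVP with the median added came within 0.9 kcal/mol of the barrier at B3LYP-D3(BJ)/def2-SVP in eight of ten or more of these steps.

For this step too the sum came within the allowance: 77.0 kcal/mol, 0.3 kcal/mol from its barrier at B3LYP-D3(BJ)/def2-SVP; taken as it is, the barrier at B3LYP/def2-SVP misses that at B3LYP-D3(BJ)/def2-SVP by 0.1 kcal/mol; this step is one of the 79 steps counted. This step's barrier is better taken from ωB97M-V/def2-TZVP, which on the same geometries gives 87.8 kcal/mol.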